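`CCOC(=O)c1[nH]c2c(c1C)[C:7](=[O:5])C[C@H](c1ccccc1)C2.[IrH+:6]<-1<-2<-3<-45(<-[NH2:3]CC[N:2]5S(=O)(=O)c5ccc(cc5)C)<-[cH]5[cH]1[cH]4[cH-]2[cH]53`

Next to the metal Ir6 sit the hydride H6, the nitrogen N3 with its hydrogen H3, the nitrogen N2 and a five-membered carbon ring. The step is `CCOC(=O)c1[nH]c2c(c1C)[C:7](=[O:5])C[C@H](c1ccccc1)C2.[IrH+:6]<-1<-2<-3<-45(<-[NH2:3]CC[N:2]5S(=O)(=O)c5ccc(cc5)C)<-[cH]5[cH]1[cH]4[cH-]2[cH]53>>CCOC(=O)c1[nH]c2c(c1C)[C@H:7]([OH:5])C[C@H](c1ccccc1)C2.[Ir+:6]<-1<-2<-3<-45([N:2](CC[NH:3]5)S(c5ccc(cc5)C)(=O)=O)<-[cH]5[cH-]1[cH]2[cH]4[cH]53`. The partner is a ketone: C7 carries O5 and lies in a six-membered ring fused to a pyrrole. That six-membered ring bears a phenyl group, and the pyrrole bears an ethyl ester and a methyl group. The neural network potential OrbMol v2 yielded both geometries and energies. In the starting complex Ir6 bears cyclopentadienyl and a tosylated ethylenediamine. The whole is neutral, as the charges drawn on the metal and on its ring cancel. The change drawn is a transfer of two hydrogens, one from iridium and one from nitrogen, to a carbonyl group. In the drawing C7-H6 and O5-H3 form while Ir6-H6 and N3-H3 break. In the final drawing C7 holds the former H6 and O5 holds the former H3, which makes the ketone a secondary alcohol, and N3 keeps one hydrogen on its way to the amide form.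

The drawing leaves questions open. Do the partners stay together? How do they lie against each other? How far has each hydrogen travelled at the top of the step? The geometry answers these in turn.

The two molecules form a single complex at the start and at the end. The aromatic ring on C7 faces the ring ligand of Ir6, and the opposite arrangement was not computed. Following the hydride, in the reactant form Ir6-H6 is 1.57 Å, at the transition state 1.77 Å; at the transition state C7-H6 is 1.27 Å, in the product form 1.10 Å. For the proton, N3-H3 moves from 1.02 Å in the reactant form to 1.27 Å at the transition state; O5-H3 is 0.96 Å in the product form. At the saddle point the hydride lies nearer to carbon than to the metal but still bridges both, and the proton is on the move. The saddle-point length of O5-H3 is left out, as the method fixes it less well. The angle Ir6-H6-C7 is 152° at the saddle point, and at the transition state the angle N3-H3-O5 comes to 165°. O5-C7 runs from 1.22 Å in the reactant form to 1.33 Å at the saddle point and to 1.43 Å in the product form. Around the metal, Ir6-N3 goes from 2.15 Å in the reactant form to 2.08 Å in the transition state and to 1.91 Å in the product form, and in the reactant form Ir6-N2 is 2.11 Å, at the saddle point 2.09 Å, in the product form 2.06 Å.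

Energies come last. OrbMol v2 was fitted to ωB97M-V/def2-TZVPD, and a small network taught at that level on similar steps corrected the electronic energies. Zero-point energy is missing from the electronic energies, while a hydrogen moves in this step. Counting starts at the first minimum, with gas-phase electronic energy. The step faces a 26.1 kcal/mol barrier. Only one starting arrangement and conformer of the partners was followed. The second minimum sits 13.3 kcal/mol above the first. That leaves 12.8 kcal/mol for the reverse step.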